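The bonds that have to be broken and remade are named by the atom labels of this reaction: `Clc1ccccc1[C:1]1=[C:6](Cl)[C:9](=[O:10])[C:7](=[O:2])[O:4]1>>[O+:2]#[C-:7].Clc1ccccc1[C:1](=[O:4])[C:6](Cl)=[C:9]=[O:10]`. As drawn, from left to right, this step is a loss of carbon monoxide from a furan-2,3-dione to an alpha-oxoketene.

The two bonds that break are O4-C7 and C7-C9, and both end at C7. In the reactant `[O:2]=[C:7]1[O:4][C:1](c2ccccc2Cl)=[C:6](Cl)[C:9]1=[O:10]`, a five-membered ring runs through C1, C6, C9, C7 and O4. C7 is a ring carbonyl carbon: it bears the exocyclic oxygen O2 and has two ring neighbours, the ring oxygen O4 on one side and C9 on the other. C9 is another ring carbonyl carbon and bears O10, and the two carbonyl groups stand side by side in the ring. C6 carries a chlorine atom and is joined by a double bond to C1. C1 is bonded to O4 and carries the aryl group, a benzene ring with a chlorine atom on the carbon next to the point of attachment. No bond of that benzene ring is among those that change.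

As drawn, no two atoms that are apart in the reactant become bonded: what is made here is added bond order between atoms already joined. Cutting O4-C7 and C7-C9 takes C7 and O2 out of the ring as one unit. C7-O2 rises to a triple bond, drawn with a formal negative charge on C7 and a formal positive charge on O2, and this unit is the carbon monoxide `[C-]#[O+]`. O4 stays on C1, and O4-C1 rises to a double bond. C1 is now the carbon of an aryl ketone. C6-C1 drops to a single bond and C9-C6 rises to a double bond. In the open chain `[O:10]=[C:9]=[C:6](Cl)[C:1](=[O:4])c1ccccc1Cl`, C6, bearing its chlorine, and C9, bearing O10, are the ketene end.

Both barriers count from the reactant at its lowest located minimum, at B3LYP-D3(BJ)/def2-SVP, with geometries and harmonic frequencies of that level, as an ideal gas at 298.15 K and 1 atm; in this class one molecule passes through the saddle point. Added here are the changes in zero-point energy and thermal enthalpy and the entropy term, which is minus the temperature times the change in entropy. In electronic energy 31.3 kcal/mol, in free energy 26.8 kcal/mol: this reaction's correction comes to -4.5 kcal/mol. The entropy term alone comes to -2.4 kcal/mol: a single molecule keeps its translation and nearly all its rotation on the way to the saddle point. 313 reactions of the class are counted: their median correction is -4.0 kcal/mol, and four of five run from -4.5 kcal/mol to -3.2 kcal/mol; here it lies at the lower end of that range. Among these reactions a correction of -4.0 kcal/mol brought the electronic barrier to the one in free energy, within a margin of 0.8 kcal/mol, in at least four cases in five. Here: 27.3 kcal/mol with the median correction, 26.8 kcal/mol by the calculation: 0.5 kcal/mol apart, inside the margin.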